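`Fc1cccc([C:2]([C:5]2=[C:4]([CH3:6])CCC2)=[O:9])c1>>Fc1cccc(/[C:2](=[C:5]2\CCC[C:4]2=[CH2:6])[OH:9])c1`

`N#C[C:2]([C:5]1=[C:4]([CH3:6])CCC1)=[O:9]>>N#C/[C:2](=[C:5]1\CCC[C:4]1=[CH2:6])[OH:9]`

One class holds both reactions shown: taken from left to right as drawn, either one is a [1,5] sigmatropic shift of hydrogen from a methyl group, cis to the carbonyl group, to the oxygen of an enone or enal, giving a dienol.

Note to self: the one difference between the two structures is the group on C2, a 3-fluorophenyl group in the 3-fluorophenyl member and a cyano group in the cyano member. Left-hand side, both members: a five-membered carbon ring with C4 and C5 as its doubly bonded pair. C4 carries the methyl carbon C6, and H6 is one of the three hydrogens on C6. C5 carries the carbonyl carbon C2, with O9 as the carbonyl oxygen. Right-hand side, both members: the dienol, with a hydroxyl group on C2 and a methylene end at C6.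

Bond changes, the same for both members. H6-O9 forms. H6-C6 breaks. C6-C4 rises to a double bond. C5-C2 rises to a double bond. C4-C5 drops to a single bond. C2-O9 drops to a single bond.

Where the changed group sits: on the left-hand side it stands on the carbonyl carbon C2, and on the right-hand side it stands on C2 as well, now the carbon bearing the hydroxyl group. So in both members it sits directly on an atom whose bonds change. The cyano carbon is the atom attached to C2 in the cyano member, and one ring carbon of the phenyl ring is the atom attached to C2 in the 3-fluorophenyl member. The fluorine stands further off, on that phenyl ring.

Both reaction energies are defined alike: the difference between the reactant and the product, each at its lowest located minimum, with the left-hand side subtracted; gas phase and electronic energy are common to the four reaction energies; which member has the lower, that is the more negative, reaction energy is said only for differences above 1.0 kcal/mol; at neither level is a structure relaxed again: reactants and products stand as optimised at B3LYP-D3(BJ)/def2-SVP.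

At B3LYP/def2-SVP, 12.0 kcal/mol is computed as the reaction energy of the 3-fluorophenyl member, 10.1 kcal/mol as that of the cyano member; the cyano member's reaction energy is the lower of the two, by 1.9 kcal/mol.

The 3-fluorophenyl member has a reaction energy of 12.1 kcal/mol at B3LYP-D3(BJ)/def2-SVP, the cyano member one of 9.9 kcal/mol; the cyano member's reaction energy is the lower of the two, by 2.2 kcal/mol.

The difference, the cyano member's reaction energy less the 3-fluorophenyl member's, is what a formal exchange would cost or give: the cyano member's reaction forwards together with the 3-fluorophenyl member's backwards.

As the level changes, the 3-fluorophenyl member's reaction energy shifts by +0.1 kcal/mol, the cyano member's by -0.2 kcal/mol; the difference reads -1.9 kcal/mol at B3LYP/def2-SVP and -2.2 kcal/mol at B3LYP-D3(BJ)/def2-SVP and so changes by 0.3 kcal/mol.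

In this class, where 148 pairs of 120 reactions are counted, by size, reaction energies shift by 0.3 kcal/mol in the median and differences change by 0.3 kcal/mol; eight in ten differences change by no more than 0.9 kcal/mol; a lower member is named at B3LYP/def2-SVP in 95 pairs; at B3LYP-D3(BJ)/def2-SVP that member stays lower in 77, gives way in none, and the call is too close in 18; this pair was itself counted for the class.

If a further pair from the class is to be judged, take the difference at B3LYP-D3(BJ)/def2-SVP to be its value at B3LYP/def2-SVP: within 0.9 kcal/mol of that value eight times out of ten; the lower member stays the lower in 77 of 95 pairs that can be ranked; single reaction energies are shifted no more than differences in this class: 0.3 kcal/mol against 0.3 kcal/mol in the median; the 0.9 kcal/mol reflects how the differences scatter, not how accurate either level is.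

For this pair the rule is off by 0.3 kcal/mol, a miss within the 0.9 kcal/mol that covers eight pairs in ten; at B3LYP/def2-SVP as at B3LYP-D3(BJ)/def2-SVP, the lower reaction energy belongs to the cyano member.

How often such an estimate holds was counted on some computed cases of the class; for further cases it may hold less often.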